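In `[CH:1]#[C:9]C` the methyl group sits on C9, while C1 bears a single hydrogen. In `[NH:8]=[NH+:3][NH-:6]` each of the three nitrogens carries one hydrogen: N3 in the middle bears the positive formal charge, N6 at one end bears the negative one, and N8 at the other end is joined to N3 by the double bond. Two bonds form, N8-C1 and N6-C9, and they close the five-membered ring of `C[C:9]1=[CH:1][NH:8][NH:3][NH:6]1`. N8-N3 drops to a single bond, and C1-C9 drops to a double bond.

The forecaster pictured a concerted dipolar cycloaddition of the nitrogen chain to the alkyne. It reasoned that donation from the dipole into the empty pi orbital of the alkyne would dominate. The forecaster judged that a dipole with a free anionic terminus should be very reactive and need little distortion. The methyl group on C9 should nudge the barrier upward by a small amount. For the overall step, the forecaster reasoned that two new carbon-nitrogen sigma bonds and the quenched charge separation should outweigh the lost pi bonds and the weak nitrogen-nitrogen single bonds of the ring. The step should therefore run strongly downhill.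

Unless something else is named, an energy here is an electronic energy at ωB97M-V/def2-TZVP on geometries from B3LYP-D3(BJ)/def2-SVP in the gas phase, and a barrier is counted from the separated molecules. For the saddle point of this step, the calculation finds a 16.6 kcal/mol barrier in electronic energy above the separated molecules at ωB97M-V/def2-TZVP//B3LYP-D3(BJ)/def2-SVP in the gas phase. The blind forecast of 9.0 kcal/mol for the barrier in electronic energy above the separated molecules at ωB97M-V/def2-TZVP//B3LYP-D3(BJ)/def2-SVP in the gas phase came out 7.6 kcal/mol too low. Between the two ends of the step lies a reaction energy in electronic energy between the separate, relaxed molecules of the two sides at ωB97M-V/def2-TZVP//B3LYP-D3(BJ)/def2-SVP in the gas phase that comes to -52.7 kcal/mol. The blind forecast of -52.0 kcal/mol for the reaction energy in electronic energy between the separate, relaxed molecules of the two sides at ωB97M-V/def2-TZVP//B3LYP-D3(BJ)/def2-SVP in the gas phase came out 0.7 kcal/mol too high, which counts as a hit.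

The same saddle point can be quoted in other kinds of energy. Counting the vibrational ground state yields an 18.2 kcal/mol barrier in electronic energy with zero-point energy above the separated molecules at ωB97M-V/def2-TZVP//B3LYP-D3(BJ)/def2-SVP in the gas phase. The thermal correction then yields a 17.3 kcal/mol barrier in enthalpy above the separated molecules at ωB97M-V/def2-TZVP//B3LYP-D3(BJ)/def2-SVP in the gas phase. The next kind of energy gives a 28.6 kcal/mol barrier in free energy (harmonic, 1 atm) above the separated molecules at ωB97M-V/def2-TZVP//B3LYP-D3(BJ)/def2-SVP in the gas phase. The treatment of the low modes gives a 28.6 kcal/mol barrier in free energy (low modes after Grimme, 1 atm) above the separated molecules at ωB97M-V/def2-TZVP//B3LYP-D3(BJ)/def2-SVP in the gas phase. The standard state of a free energy for dissolved molecules is the unit concentration, the reference at which each species is taken to stand. Referred to that state, the harmonic treatment gives a 26.7 kcal/mol barrier in free energy (harmonic, 1 M) above the separated molecules at ωB97M-V/def2-TZVP//B3LYP-D3(BJ)/def2-SVP in the gas phase, and the low-mode treatment gives a 26.8 kcal/mol barrier in free energy (low modes after Grimme, 1 M) above the separated molecules at ωB97M-V/def2-TZVP//B3LYP-D3(BJ)/def2-SVP in the gas phase.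

The count of a barrier has a second possible start. There the calculation arrives at a 20.4 kcal/mol barrier in electronic energy above the complex of the two partners at ωB97M-V/def2-TZVP//B3LYP-D3(BJ)/def2-SVP in the gas phase. Beside it stands a 24.1 kcal/mol barrier in free energy (harmonic, 1 atm) above the complex of the two partners at ωB97M-V/def2-TZVP//B3LYP-D3(BJ)/def2-SVP in the gas phase. The two zeros can also be set directly against each other. Counted from the complex of the two partners the barrier in electronic energy at B3LYP-D3(BJ)/def2-SVP in the gas phase is 5.5 kcal/mol higher than counted from the separated molecules. The depth of the complex is no sharp number here: in a double-zeta basis close partners borrow each other's basis functions, and that lowers both the complex and the transition state by a few kcal/mol against the separated molecules.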